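`C/[N:9]=[N+:7](\C)[N-:4]c1c(F)c(F)c(F)c(F)c1F.Cl[C:1]#[CH:8]`

Three nitrogens in a row make up the azimine: N9, N7 and N4. N9 carries a methyl group and is joined to N7 by a double bond. N7 carries a second methyl group and bears the formal positive charge. N4 bears the formal negative charge and is bonded to a phenyl ring with fluorine on each of its five free positions. The alkyne has two carbons: C1 carries the chlorine and C8 the hydrogen. The reaction as drawn is `C/[N:9]=[N+:7](\C)[N-:4]c1c(F)c(F)c(F)c(F)c1F.Cl[C:1]#[CH:8]>>C[N:9]1[N:7](C)[N:4](c2c(F)c(F)c(F)c(F)c2F)[CH:8]=[C:1]1Cl`.

As drawn, from left to right, this step is a 1,3-dipolar cycloaddition of an azimine to an alkyne.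

On the right-hand side, N9 is bonded to C1, the carbon with the chlorine, and N4 is bonded to C8, the carbon with the hydrogen. Two bonds form, N9-C1 and N4-C8. The drawn product is a five-membered ring of three nitrogens and two carbons. Each of its nitrogens carries one substituent, and its carbons keep the chlorine and the hydrogen. N9-N7 drops to a single bond. C1-C8, a triple bond on the left, is a double bond on the right. The formal charges on N7 and N4 are absent from the drawn product.

For the numbers along the path, energies are given in electronic energy at B3LYP-D3(BJ)/def2-SVP in the gas phase, unless something else is named, and a barrier is counted from the complex of the two partners. For the bonds, the bond orders are of Wiberg's kind, in the IAO basis and the charges are IAO charges.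

The atoms to look at along the path are the two pairs that end up bonded, N9 with C1 and N4 with C8. At 26% of the stretch of the path in which the bonds change the electronic energy at B3LYP-D3(BJ)/def2-SVP in the gas phase is 15.5 kcal/mol above the complex of the two partners, with N9-C1 at 2.24 Å (bond order 0.20), N4-C8 at 2.41 Å (0.16).

Where does the transition state lie? The transition state lies at 40% of the stretch of the path in which the bonds change. Judged by how far the bond changes have come, the transition state is early.

How high is that transition state? In the calculation, the path crosses a barrier in electronic energy above the complex of the two partners at B3LYP-D3(BJ)/def2-SVP in the gas phase that comes to 17.7 kcal/mol. Beside it stands a barrier in electronic energy above the complex of the two partners at ωB97M-V/def2-TZVP//B3LYP-D3(BJ)/def2-SVP in the gas phase that comes to 21.2 kcal/mol. The path has a single stage.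

Where do N9-C1 and N4-C8 stand on the product side of the transition state? At 99% of the stretch of the path in which the bonds change the electronic energy at B3LYP-D3(BJ)/def2-SVP in the gas phase is 30.0 kcal/mol below the complex of the two partners, with N9-C1 at 1.43 Å (bond order 1.07), N4-C8 at 1.63 Å (0.89). At 99% of that stretch the path is not yet at its end: the energy there lies 20.1 kcal/mol above the minimum at the product end of the path. The step has a reaction energy in electronic energy between the minima at the two ends of the path at B3LYP-D3(BJ)/def2-SVP in the gas phase that comes to -50.1 kcal/mol.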